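I read the step as drawn, `C=C/C=C/[c:3]1o[cH:1][cH:5][cH:4]1.FC(F)C[CH:2]=[O:8]>>C=C/C=C/[C@@:3]12O[C@@H:1]([CH:5]=[CH:4]1)[O:8][C@@H:2]2CC(F)F`, and I have two bonds to make: C3-C2 and C1-O8. No bond breaks outright as drawn. C3 is the ring carbon that carries the four-carbon chain with its two double bonds. C1 is the ring carbon on the other side of the ring oxygen, and it bears a hydrogen. C2 is the aldehyde carbon, which also carries the difluoroethyl group, and O8 is its oxygen. C2-O8 drops to a single bond. C3-C4 drops to a single bond. C5-C1 drops to a single bond. C4-C5 rises to a double bond.

As drawn, from left to right, this step is a hetero-Diels-Alder reaction of a diene with a heterodienophile.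

The five-membered ring stays, now bridged: C3 and C1 are linked through C2 and O8, so a new six-membered ring closes, with C4 and C5 as its other members. The calculated transition state is exo, and its reacting atoms form a ring of six atoms.

How high is this saddle point? And which number do I mean when I say the barrier? I fix my terms now: unless the sentence names something else, read every energy as electronic energy at ωB97M-V/def2-TZVP on geometries from B3LYP-D3(BJ)/def2-SVP in the gas phase and every barrier as measured from the separated molecules.

The calculation arrives at a barrier of 24.3 kcal/mol at ωB97M-V/def2-TZVP//B3LYP-D3(BJ)/def2-SVP in the gas phase, in electronic energy, above the separated molecules. I commit to that as my starting number and go on through the kinds of energy.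

Zero-point energy is the vibrational energy that a molecule keeps even at absolute zero. With that term in place, I have a barrier of 25.9 kcal/mol at ωB97M-V/def2-TZVP//B3LYP-D3(BJ)/def2-SVP in the gas phase, in electronic energy with zero-point energy, above the separated molecules. Enthalpy comes next, and I write down a barrier of 25.2 kcal/mol at ωB97M-V/def2-TZVP//B3LYP-D3(BJ)/def2-SVP in the gas phase, in enthalpy, above the separated molecules. Now free energy, where I start from a barrier of 39.4 kcal/mol at ωB97M-V/def2-TZVP//B3LYP-D3(BJ)/def2-SVP in the gas phase, in free energy (harmonic, 1 atm), above the separated molecules. The treatment of the low modes is my next choice, and it brings a barrier of 40.2 kcal/mol at ωB97M-V/def2-TZVP//B3LYP-D3(BJ)/def2-SVP in the gas phase, in free energy (low modes after Grimme, 1 atm), above the separated molecules.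

The standard state is the last thing I change. The harmonic free energy now carries a barrier of 37.5 kcal/mol at ωB97M-V/def2-TZVP//B3LYP-D3(BJ)/def2-SVP in the gas phase, in free energy (harmonic, 1 M), above the separated molecules. The treatment of the low modes carries a barrier of 38.3 kcal/mol at ωB97M-V/def2-TZVP//B3LYP-D3(BJ)/def2-SVP in the gas phase, in free energy (low modes after Grimme, 1 M), above the separated molecules.

Where does the step lead? The path ends with an 18.2 kcal/mol reaction energy at B3LYP-D3(BJ)/def2-SVP in the gas phase, in electronic energy, between the minima at the two ends of the path. I close on an 8.2 kcal/mol reaction energy at ωB97M-V/def2-TZVP//B3LYP-D3(BJ)/def2-SVP in the gas phase, in electronic energy, between the minima at the two ends of the path.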